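What is the barrier of this step at each of two levels of theory, where does the difference between them stand among steps of its kind, and what allowance does that give for a next step of that kind? The step as drawn is `C/[C:4]([O:7]N)=[C:8](\N)[C:5]#N>>C[C:4]#[C:8]N.N#[C:5][O:7]N`: the reactant carries a methyl group and an aminooxy group on C4, and an amino group and a cyano group on C8. Sorted by what happens to the bonds, this step stands with steps that start from one molecule, from a public data set, recomputed alike, in which likewise a carbon-oxygen bond forms, a carbon-carbon bond breaks, a carbon-oxygen bond breaks and a carbon-carbon double bond becomes a triple bond. The sorting looks at the changing bonds and at which of them share an atom, at nothing beyond in the molecule; the members hold up to 10 non-hydrogen atoms. The reactant is a single open-chain alkene with a double bond between C4 and C8, and neither of these carbons bears hydrogen. As drawn, the methyl group on C4 stands cis to the amino group on C8, which places O7 cis to C5. O7 is the oxygen of the aminooxy group, and C5 is the carbon of the cyano group. In the same step, C8-C5 breaks, C4-O7 breaks and O7-C5 forms, while C4-C8 rises to a triple bond. At the saddle point, C4, O7, C5 and C8 form a ring of four atoms. The products are two molecules. In `C[C:4]#[C:8]N`, the new triple bond joins C4, which now bears the methyl group alone, to C8, which now bears the amino group alone. In `N#[C:5][O:7]N`, the new bond joins O7 to the cyano carbon C5. Both barriers are electronic energies in the gas phase, counted from the minimum at the reactant end of the path, on geometries from B3LYP-D3(BJ)/def2-SVP. The barrier of this step: 78.1 kcal/mol at B3LYP-D3(BJ)/def2-SVP; 84.3 kcal/mol at ωB97M-V/def2-TZVP; the move, +6.2 kcal/mol. That move has a median of +0.3 kcal/mol in its class (87 steps computed alike) and runs from -4.0 kcal/mol to +4.1 kcal/mol in eight of ten: this step lies over the upper end of that span. The class's median move is small, +0.3 kcal/mol, so it is the allowance that counts; the barrier at ωB97M-V/def2-TZVP of a next step computed alike is estimated by its barrier at B3LYP-D3(BJ)/def2-SVP with the class's median added, give or take 4.3 kcal/mol: it held in eight of ten or more of these steps. This step's own barriers, 78.1 kcal/mol at B3LYP-D3(BJ)/def2-SVP and 84.3 kcal/mol at ωB97M-V/def2-TZVP, differ by 6.2 kcal/mol; with the median added the sum reads 78.4 kcal/mol and misses by 5.9 kcal/mol: outside the allowance. This step is itself among the 87 steps counted.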